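Bonds to keep track of in `C[C:2]#[N+:7][CH2-:5].C1CC1[N:8]=[CH2:3]>>C[C:2]1=[N:7][CH2:5][N:8](C2CC2)[CH2:3]1`: C2-C3 forms, C5-N8 forms, C3-N8 drops to a single bond, and none of the bonds breaks. As drawn, from left to right, this step is a 1,3-dipolar cycloaddition of a nitrile ylide to an imine.

Now the molecules, one at a time. The nitrile ylide is `C[C:2]#[N+:7][CH2-:5]`. Read along its chain: a methyl group, then C2, then N7, then C5. N7 is the cationic nitrogen, with the formal plus charge. C5 is a methylene end with the formal minus charge, and N7 is its one heavy neighbour. C2 holds the methyl group and has no hydrogen, and the triple bond of this molecule sits at C2.

The imine is `C1CC1[N:8]=[CH2:3]`. C3 is a bare methylene end, with two hydrogens and no other group, and its double bond goes to N8. N8 carries the cyclopropyl group, attached through one ring carbon. None of the bonds inside that small ring is among those that change, and neither is the bond from C2 to the methyl group.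

Next, what meets what at the two new bonds. C2-C3 forms between the carbon that bears the methyl group and the unsubstituted methylene end of the imine. C5-N8 forms between the methylene end of the ylide and the nitrogen that bears the cyclopropyl group. So each partner brings one substituted reacting atom and one methylene end.

The product is `C[C:2]1=[N:7][CH2:5][N:8](C2CC2)[CH2:3]1`. It is a five-membered ring of three carbons and two nitrogens, with no formal charges left. Going round it: C2, N7, C5, N8, C3, and back to C2. The triple bond of the ylide appears here as a double bond, still at C2, which keeps its methyl group. N8 now has three single bonds, to C3, to C5 and to the cyclopropyl group, so the two methylene carbons flank it. C5-N7 is drawn as a single line on both sides of the arrow, and the drawing says nothing further about that bond.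

At B3LYP-D3(BJ)/def2-SVP in the gas phase: electronic energies, counted from the complex of the two partners; a bond's progress is the share made of its change in Wiberg bond order between the path's two ends. This step's barrier is 7.6 kcal/mol and its reaction energy -57.7 kcal/mol. At the saddle point C2-C3 measures 2.27 Å (bond order 0.30) and C5-N8 measures 2.42 Å (bond order 0.22). There the two forming bonds have come 26% of their way on the mean; in its class, 31 steps computed alike, the median is 26% and eight of ten lie between 25% and 27%: this step lies at that median. Up to a reaction energy of -57.1 kcal/mol, their median, these steps make up the more downhill half, with saddle points at a median of 26%; the other half at 27%: within a point of each other: in this class the two halves do not part; this step is of the more downhill half. Three classes, computed alike and ordered by their median reaction energies, each with that median and, behind it, the median of how far the bonds have come at its saddle points: this step's class, 31 steps: -57.1 kcal/mol, 26%; a [3,3]-sigmatropic rearrangement of an allylic imidate to an amide (the Overman type), 97 steps: -19.2 kcal/mol, 45%; a four-centre elimination of a hydrogen halide, 60 steps: +14.1 kcal/mol, 50%. Within one point of the median of this step's class: there lie eight of ten or more of its steps, and so much a next step of the class has to allow for. On the same geometries the more reliable ωB97M-V/def2-TZVP gives this step a reaction energy of -65.3 kcal/mol. At ωB97M-V/def2-TZVP the median reaction energy for this step's class would be about -64 kcal/mol in place of -57.1 kcal/mol.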